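Let us start with what stands on the board. The azide `N#CC[N:9]=[N+:6]=[N-:5]` carries a cyanomethyl group on N9, N6 sits in the middle, and N5 is the terminal nitrogen. The alkene `[CH2:3]=[CH:4]C1CCC1` has a cyclobutyl ring on C4, and C3 is a plain methylene end.

Two ends on each partner give us two ways to join them. On the substituted carbon at substituted nitrogen path, N9-C4 and N5-C3 form, C4-C3 and N9-N6 drop to single bonds, and we arrive at `N#CC[N:9]1[N:6]=[N:5][CH2:3][C@H:4]1C1CCC1`. The cyclobutyl ring then stands on the carbon bound to N9, right beside the nitrogen with the cyanomethyl group. On the substituted carbon at terminal nitrogen path, N9-C3 and N5-C4 form, C3-C4 and N9-N6 drop to single bonds, and we arrive at `N#CC[N:9]1[CH2:3][C@@H:4](C2CCC2)[N:5]=[N:6]1`. Here the ring stands on the carbon bound to N5. On both paths the reacting atoms form a ring of five atoms at the transition state.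

What would one guess from the structures alone? The forecaster reasoned that the cyano group would pull electron density out of the azide and lower its accepting orbital. It reasoned that the main interaction should then be the alkene donating into the azide. The forecaster expected the larger lobe of the alkene's donor orbital to sit on C3. The larger lobe of the azide's accepting orbital should sit on N5. Large lobe matched to large lobe would pair C3 with N5 and C4 with N9. The forecaster reasoned that the cyclobutyl ring next to N9 would cost something. The rival pairing would put the ring at the terminal nitrogen and would avoid that contact. The forecaster expected the two effects to nearly cancel. The forecaster judged that the orbital match would weigh slightly above that cost. The forecaster expected that the substituted carbon at substituted nitrogen path would have the lower barrier.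

For the energies, the level is ωB97M-V/def2-TZVP//B3LYP-D3(BJ)/def2-SVP in the gas phase and the energies are given in electronic energy, unless something else is named; a barrier is counted from the separated molecules. The blind forecast that the substituted carbon at substituted nitrogen path would have the lower barrier does not hold: the barrier in electronic energy above the separated molecules at ωB97M-V/def2-TZVP//B3LYP-D3(BJ)/def2-SVP in the gas phase on the substituted carbon at terminal nitrogen path, 17.3 kcal/mol, and that on the substituted carbon at substituted nitrogen path, 16.7 kcal/mol, are about the same.

We want to see what the two saddle points look like. For this, the charges are IAO charges and the bond orders are of Wiberg's kind, in the IAO basis, at B3LYP-D3(BJ)/def2-SVP. We begin with the pairing of C4 with N9 and C3 with N5: N9-C4 has covered 29% of the way to its product bond order at the transition state of the substituted carbon at substituted nitrogen path, and N5-C3 has covered 38% of the way to its product bond order. The other pairing joins C3 to N9 and C4 to N5: N9-C3 has covered 33% of the way to its product bond order at the transition state of the substituted carbon at terminal nitrogen path, and N5-C4 has covered 34% of the way to its product bond order. The transition state is early in both paths.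

The alkene carbons come next, and the calculation has C4 with a charge of -0.07 e at the transition state of the substituted carbon at substituted nitrogen path and C3 with a charge of -0.29 e. The optimised structure of the rival path has C4 with a charge of -0.13 e at the transition state of the substituted carbon at terminal nitrogen path and C3 with a charge of -0.25 e. For the azide nitrogen that carries the cyanomethyl group we find N9 with a charge of -0.24 e at the transition state of the substituted carbon at substituted nitrogen path and N9 with a charge of -0.22 e at the transition state of the substituted carbon at terminal nitrogen path. At the other end of the azide, the charge on N5 at the transition state of the substituted carbon at terminal nitrogen path, -0.14 e, and that at the transition state of the substituted carbon at substituted nitrogen path, -0.14 e, are about the same.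

We turn to the two products, the isomers on the right of the board: the reaction energy in electronic energy between the separate, relaxed molecules of the two sides at ωB97M-V/def2-TZVP//B3LYP-D3(BJ)/def2-SVP in the gas phase on the substituted carbon at terminal nitrogen path, -35.8 kcal/mol, and that on the substituted carbon at substituted nitrogen path, -35.8 kcal/mol, are about the same.

Back at the saddle points, we set the two barriers side by side, and the barrier in electronic energy above the separated molecules at ωB97M-V/def2-TZVP//B3LYP-D3(BJ)/def2-SVP in the gas phase of the substituted carbon at substituted nitrogen path and that of the substituted carbon at terminal nitrogen path lie 0.6 kcal/mol apart, which counts as about the same. The substituted carbon at substituted nitrogen path and the substituted carbon at terminal nitrogen path lie too close to name a winner. One more pair of numbers stands on the board, from the level of the geometries: the barrier in electronic energy above the separated molecules at B3LYP-D3(BJ)/def2-SVP in the gas phase on the substituted carbon at substituted nitrogen path, 10.1 kcal/mol, is lower than that on the substituted carbon at terminal nitrogen path, 11.3 kcal/mol.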